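In `Br[c:8]1o[cH:1][cH:3][cH:9]1.O=C1C=C(Cl)C(=O)[CH:5]=[CH:4]1>>O=C1C=C(Cl)C(=O)[C@H:5]2[C@H:1]3O[C@:8](Br)([CH:9]=[CH:3]3)[C@@H:4]12` two bonds have to form, C8-C4 and C1-C5, and no bond is broken outright. C8 and C1 are the two carbons joined to the oxygen in the five-membered ring of `Br[c:8]1[cH:9][cH:3][cH:1]o1`, and C8 carries the bromine. C4 and C5 are the two hydrogen-bearing carbons of one double bond in the six-membered ring of `O=C1[CH:4]=[CH:5]C(=O)C(Cl)=C1`, a ring that also holds two carbonyl groups and a second carbon-carbon double bond with the chlorine on it. That second double bond stands unchanged in the product. In the same step C9-C3 rises to a double bond, while C8-C9, C3-C1 and C4-C5 each drop to a single bond. In `O=C1C(Cl)=CC(=O)[C@H:4]2[C@@H:5]1[C@@H:1]1[CH:3]=[CH:9][C@@:8]2(Br)O1` the atoms C1, C3, C9, C8, C4 and C5 make up a new six-membered ring, the oxygen bridges C1 and C8, and the bromine remains on C8.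

As drawn, from left to right, this step is a Diels-Alder reaction.

At the saddle point the reacting atoms form a ring of six atoms, and the shape is exo. This saddle point and the minima on both sides were optimised at B3LYP-D3(BJ)/def2-SVP, and each other level named below is a single point on those geometries. How high is the barrier at the level of the optimisation, and what is the reaction energy? What do both numbers come to when only the basis set is exchanged? And what do PBE0-D3(BJ)/def2-SVP and ωB97X-D/def2-TZVP give?

Here the level is B3LYP-D3(BJ)/def2-SVP in the gas phase, energies are told in electronic energy and a barrier is measured from the separated molecules, save where something else is named. For the level of the optimisation the calculation gives a 12.6 kcal/mol barrier above the separated molecules, in electronic energy at B3LYP-D3(BJ)/def2-SVP in the gas phase. The step as drawn, from left to right, carries a -7.3 kcal/mol reaction energy between the separate, relaxed molecules of the two sides, in electronic energy at B3LYP-D3(BJ)/def2-SVP in the gas phase.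

The basis set is the next thing to exchange. On those same geometries the calculation yields an 11.8 kcal/mol barrier above the separated molecules, in electronic energy at B3LYP-D3(BJ)/6-31G(d)//B3LYP-D3(BJ)/def2-SVP in the gas phase. For the reaction it yields a -9.1 kcal/mol reaction energy between the separate, relaxed molecules of the two sides, in electronic energy at B3LYP-D3(BJ)/6-31G(d)//B3LYP-D3(BJ)/def2-SVP in the gas phase. From B3LYP-D3(BJ)/def2-SVP to B3LYP-D3(BJ)/6-31G(d)//B3LYP-D3(BJ)/def2-SVP the barrier, counted from the separated molecules, moves by 0.8 kcal/mol: the two values count as about the same; both barriers are in electronic energy in the gas phase.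

Now the functional changes while the basis set stays. On the same geometries the step comes out at an 8.4 kcal/mol barrier above the separated molecules, in electronic energy at PBE0-D3(BJ)/def2-SVP//B3LYP-D3(BJ)/def2-SVP in the gas phase. The reaction stands at a -16.3 kcal/mol reaction energy between the separate, relaxed molecules of the two sides, in electronic energy at PBE0-D3(BJ)/def2-SVP//B3LYP-D3(BJ)/def2-SVP in the gas phase. From B3LYP-D3(BJ)/def2-SVP to PBE0-D3(BJ)/def2-SVP//B3LYP-D3(BJ)/def2-SVP the barrier, counted from the separated molecules, falls by 4.2 kcal/mol; both barriers are in electronic energy in the gas phase.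

The remaining level differs from that of the optimisation in functional and in basis set alike. On those geometries the step shows an 18.9 kcal/mol barrier above the separated molecules, in electronic energy at ωB97X-D/def2-TZVP//B3LYP-D3(BJ)/def2-SVP in the gas phase. For the reaction the calculation returns a -8.5 kcal/mol reaction energy between the separate, relaxed molecules of the two sides, in electronic energy at ωB97X-D/def2-TZVP//B3LYP-D3(BJ)/def2-SVP in the gas phase. From B3LYP-D3(BJ)/def2-SVP to ωB97X-D/def2-TZVP//B3LYP-D3(BJ)/def2-SVP the barrier, counted from the separated molecules, rises by 6.3 kcal/mol; both barriers are in electronic energy in the gas phase.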